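`C[CH:4]=O.C/[CH:9]=[CH:6]/N`

What has to be made and broken at C4-H4, H4-C6 and C4-C9 in `C[CH:4]=O.C/[CH:9]=[CH:6]/N>>C[C:4](=O)[CH:9](C)[CH2:6]N`, and what barrier does this step have in two kinds of calculation?

The class of this step gathers steps that start from two molecules, drawn from a public data set and recomputed alike, in each of which, as here, a carbon-carbon bond forms, a carbon-hydrogen bond forms, a carbon-hydrogen bond breaks and a carbon-carbon double bond becomes a single bond. For the class it counts which bonds change and which of them share an atom, nothing else in the molecules; no member has more than 10 non-hydrogen atoms.

Take the bonds one by one. C4-H4 breaks; it is the bond from the aldehyde carbon to its own hydrogen. H4-C6 forms, and that hydrogen ends on the carbon of the partner that bears the amino group. C4-C9 forms, and this is the new bond that joins the two molecules. C6-C9 drops to a single bond.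

Now for what sits at these atoms. The aldehyde is acetaldehyde, `C[CH:4]=O`: C4 carries a methyl group, a doubly bonded oxygen and H4. The partner is a primary enamine, `C/[CH:9]=[CH:6]/N`, drawn trans: C9 carries a methyl group and one hydrogen, and C6 carries an amino group and one hydrogen. At the saddle point the reacting atoms C4, H4, C6 and C9 form a ring of four atoms.

The product is an amino ketone, `C[C:4](=O)[CH:9](C)[CH2:6]N`. C4 is now a ketone carbon bonded to C9, C9 is a saturated carbon that still bears its methyl group, and C6 is a methylene carbon bearing the amino group.

Barriers from the separated molecules, in electronic energy, in the gas phase, on geometries optimised at B3LYP-D3(BJ)/def2-SVP.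

From B3LYP-D3(BJ)/def2-SVP to ωB97M-V/def2-TZVP this step's barrier goes from 37.1 kcal/mol to 41.2 kcal/mol: by +4.1 kcal/mol. Eight of ten of the 86 steps of its class computed alike show a move between +1.1 kcal/mol and +5.8 kcal/mol, with a median of +3.6 kcal/mol: this step lies inside that span. Take the barrier at B3LYP-D3(BJ)/def2-SVP of a next step computed alike and add the median of its class; the barrier at ωB97M-V/def2-TZVP should lie within 2.5 kcal/mol of that: it held in eight of ten or more of these steps. Left as it stands, this step's 37.1 kcal/mol at B3LYP-D3(BJ)/def2-SVP lies 4.1 kcal/mol from its barrier at ωB97M-V/def2-TZVP; adding the median gives 40.7 kcal/mol and leaves 0.5 kcal/mol: within the allowance. This step is itself among the 86 steps counted.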